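In `C[C:9]1=[C:5](c2cccc(F)c2)[CH2:4][C:1](=[O:8])[CH2:2]1>>C[C:9]([C:5](c1cccc(F)c1)=[CH2:4])=[CH2:2].[C-:1]#[O+:8]` we have two bonds to break, C4-C1 and C2-C1. Let us read the rest off the board. C4-C5 rises to a double bond, and so does C9-C2. C5-C9 drops to a single bond, and C1-O8 rises to a triple bond. The reactant `C[C:9]1=[C:5](c2cccc(F)c2)[CH2:4][C:1](=[O:8])[CH2:2]1` is a five-membered cyclic ketone, with the fluorophenyl ring on C5 and the methyl group on C9. What stays behind is the diene `C=C(C)C(=C)c1cccc(F)c1`, and what leaves is `[C-]#[O+]`.

The step drawn here, read from left to right, is a cheletropic loss of carbon monoxide from a cyclic ketone to a diene.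

Now, when we say "the barrier" of this step, which number do we mean? How far apart do the kinds of energy stand for one and the same saddle point? How far does the number move when we change the level, and when we bring in a solvent? We need a convention before we write anything down. Barriers are counted from the reactant at its lowest located minimum; unless something else is named they are given in electronic energy, in the gas phase, at ωB97M-V/def2-TZVP//B3LYP-D3(BJ)/def2-SVP.

The saddle point of this step carries a barrier in electronic energy above the reactant at its lowest located minimum at ωB97M-V/def2-TZVP//B3LYP-D3(BJ)/def2-SVP in the gas phase that comes to 57.6 kcal/mol. Let us now walk along the kinds of energy, one line on the board for each. The calculation places the next line at a barrier in electronic energy with zero-point energy above the reactant at its lowest located minimum at ωB97M-V/def2-TZVP//B3LYP-D3(BJ)/def2-SVP in the gas phase that comes to 55.3 kcal/mol. Then we write down a barrier in enthalpy above the reactant at its lowest located minimum at ωB97M-V/def2-TZVP//B3LYP-D3(BJ)/def2-SVP in the gas phase that comes to 55.6 kcal/mol. Thermal terms and the entropy term bring us to a barrier in free energy (harmonic, 1 atm) above the reactant at its lowest located minimum at ωB97M-V/def2-TZVP//B3LYP-D3(BJ)/def2-SVP in the gas phase that comes to 54.9 kcal/mol. Our next line brings in the low-mode treatment, and there the computed value is a barrier in free energy (low modes after Grimme, 1 atm) above the reactant at its lowest located minimum at ωB97M-V/def2-TZVP//B3LYP-D3(BJ)/def2-SVP in the gas phase that comes to 55.0 kcal/mol.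

One choice remains, the standard state. The standard state of a free energy is the reference concentration at which each dissolved species is taken when that free energy is quoted, and it is fixed by convention as a molar concentration. On that reference we find a barrier in free energy (harmonic, 1 M) above the reactant at its lowest located minimum at ωB97M-V/def2-TZVP//B3LYP-D3(BJ)/def2-SVP in the gas phase that comes to 54.9 kcal/mol. With the low-mode treatment as well, we have a barrier in free energy (low modes after Grimme, 1 M) above the reactant at its lowest located minimum at ωB97M-V/def2-TZVP//B3LYP-D3(BJ)/def2-SVP in the gas phase that comes to 55.0 kcal/mol.

Now we keep the geometries and change the level. On the geometries optimised at B3LYP-D3(BJ)/def2-SVP, the saddle point's and those of the minima on both sides, the barrier in electronic energy above the reactant at its lowest located minimum in the gas phase comes to 56.1 kcal/mol at B3LYP-D3(BJ)/def2-SVP, 56.0 kcal/mol at B3LYP/6-31G(d), 54.3 kcal/mol at B3LYP-D3(BJ)/6-31G(d) and 57.6 kcal/mol at ωB97M-V/def2-TZVP. Let us take each against the level of the geometry itself. In electronic energy in the gas phase, the change from B3LYP-D3(BJ)/def2-SVP to B3LYP/6-31G(d)//B3LYP-D3(BJ)/def2-SVP moves the barrier, counted from the reactant at its lowest located minimum, by 0.0 kcal/mol, which counts as about the same. In electronic energy in the gas phase, the change from B3LYP-D3(BJ)/def2-SVP to B3LYP-D3(BJ)/6-31G(d)//B3LYP-D3(BJ)/def2-SVP lowers the barrier, counted from the reactant at its lowest located minimum, by 1.8 kcal/mol.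

Solvent comes last on our board, with two continuum treatments for each of two solvents. Take the polar solvent: going from the gas phase to a conductor-like polarizable continuum model of acetonitrile at B3LYP-D3(BJ)/def2-SVP, in electronic energy, raises the barrier, counted from the reactant at its lowest located minimum, by 2.6 kcal/mol. The second treatment of that solvent is this: going from the gas phase to the SMD (solvation model based on density) continuum model of acetonitrile at B3LYP-D3(BJ)/def2-SVP, in electronic energy, raises the barrier, counted from the reactant at its lowest located minimum, by 4.6 kcal/mol. For the other solvent, going from the gas phase to a conductor-like polarizable continuum model of toluene at B3LYP-D3(BJ)/def2-SVP, in electronic energy, raises the barrier, counted from the reactant at its lowest located minimum, by 1.4 kcal/mol. Its second treatment completes the set: going from the gas phase to the SMD (solvation model based on density) continuum model of toluene at B3LYP-D3(BJ)/def2-SVP, in electronic energy, raises the barrier, counted from the reactant at its lowest located minimum, by 3.6 kcal/mol.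

Where does the step lead? The calculation has a reaction energy of 30.6 kcal/mol in electronic energy between the minima at the two ends of the path at B3LYP-D3(BJ)/def2-SVP in the gas phase. We also find a reaction energy of 25.5 kcal/mol in electronic energy between the minima at the two ends of the path at ωB97M-V/def2-TZVP//B3LYP-D3(BJ)/def2-SVP in the gas phase.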